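I start with the drawing: `CC[c:13]1[cH:9][cH:5][c:2]([O:3][CH2:10]/[CH:4]=[CH:12]/C)[cH:8][cH:7]1`. O3 sits on the ring carbon C2 and carries the methylene carbon C10. C10 is bonded to C4, and C4 is double-bonded to C12. C12 bears a methyl group. C5 is the ring carbon next to C2 that will take the new bond. It carries one hydrogen. The ethyl group stands on C13, across the ring from C2.

Now the reaction as drawn: `CC[c:13]1[cH:9][cH:5][c:2]([O:3][CH2:10]/[CH:4]=[CH:12]/C)[cH:8][cH:7]1>>CC[C:13]1=[CH:9][C@@H:5]([C@H:12](C)[CH:4]=[CH2:10])[C:2](=[O:3])[CH:8]=[CH:7]1`. I read it off. C5-C12 forms and O3-C10 breaks. In the same step C2-O3 rises to a double bond and C10-C4 rises to a double bond. C4-C12 drops to a single bond.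

There is a fork here. Both paths make and break these same bonds. They go by two names, chair and boat. These names say how the six atoms of the ring of changing bonds lie at the saddle point, as in those two forms of cyclohexane. The chair path ends at `[CH2:10]=[CH:4][C@@H:12](C)[C@@H:5]1[CH:9]=[C:13](CC)[CH:7]=[CH:8][C:2]1=[O:3]` and the boat path ends at `[CH2:10]=[CH:4][C@@H:12](C)[C@H:5]1[CH:9]=[C:13](CC)C=C[C:2]1=[O:3]`. The two drawings differ in the configuration at C5.

What should the shape do? The forecaster reasoned that the chair would keep the six reacting atoms staggered. It expected the methyl group on C12 to sit away from the ring in the chair. It expected the boat to eclipse the ends of the allyl fragment against C2 and C5. It thought that the methyl group would come close to the ring hydrogens and the oxygen in the boat. The forecaster argued that the rigid ring would give no relief. The forecaster expected that the chair path would have the lower barrier. It also guessed a size for the gap between the two.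

The setting, unless another is named: electronic energy, ωB97M-V/def2-TZVP//B3LYP-D3(BJ)/def2-SVP, the gas phase, with a barrier measured from the reactant at its lowest located minimum. On the ordering of the two paths, the blind forecast that the chair path would have the lower barrier holds: the barrier in electronic energy above the reactant at its lowest located minimum at ωB97M-V/def2-TZVP//B3LYP-D3(BJ)/def2-SVP in the gas phase on the chair path, 39.8 kcal/mol, is lower than that on the boat path, 43.2 kcal/mol. The blind forecast of 4.0 kcal/mol for the gap by which the chair path would lie below the other, both barriers taken in electronic energy above the reactant at its lowest located minimum at ωB97M-V/def2-TZVP//B3LYP-D3(BJ)/def2-SVP in the gas phase, came out 0.6 kcal/mol too large, which counts as a hit.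

Next I turn to the gap: the barrier in electronic energy above the reactant at its lowest located minimum at ωB97M-V/def2-TZVP//B3LYP-D3(BJ)/def2-SVP in the gas phase of the chair path lies 3.4 kcal/mol below that of the boat path. The chair path is favoured over the boat path, of the paths computed. I commit to that and move on to what sets the two transition states apart.

Bond progress needs a definition: by bond order is meant the Wiberg bond order in the IAO basis, at B3LYP-D3(BJ)/def2-SVP. I go to the chair saddle point. It shows 2.23 Å for C5-C12 and 2.20 Å for O3-C10 at the chair transition state. At the chair transition state, C5-C12 is less advanced than O3-C10.

Now the boat saddle point. It has 2.31 Å for C5-C12 and 2.33 Å for O3-C10 at the boat transition state. At the boat transition state, O3-C10 is further along than C5-C12.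

I set the two side by side, one question at a time. First the balance between the two bonds: the synchronicity at the boat transition state, 0.61, is smaller than that at the chair transition state, 0.69. Then the overall progress: the mean share of their change in bond order that the two forming and breaking bonds have made at the boat transition state, 58%, and that at the chair transition state, 57%, are about the same. As for the place on the path, the transition state is central in both paths.

The products deserve a look: the reaction energy in electronic energy between the reactant and the product, each at its lowest located minimum at ωB97M-V/def2-TZVP//B3LYP-D3(BJ)/def2-SVP in the gas phase on the boat path, 10.3 kcal/mol, and that on the chair path, 10.6 kcal/mol, are about the same. One more look at the two barriers: the barrier in electronic energy above the reactant at its lowest located minimum at B3LYP-D3(BJ)/def2-SVP in the gas phase on the boat path, 36.1 kcal/mol, is higher than that on the chair path, 33.9 kcal/mol.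

Does the barrier go along with the C5-C12 distance at the transition state?

In this pair the lower barrier in electronic energy above the reactant at its lowest located minimum at ωB97M-V/def2-TZVP//B3LYP-D3(BJ)/def2-SVP in the gas phase goes with the shorter C5-C12 distance at the transition state.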